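Start with what sits on the atoms that will react. In `CC(=O)/[CH:5]=[N+:2](/C)[O-:7]`, C5 carries an acetyl group and one hydrogen and is double-bonded to N2. N2 carries a methyl group and O7, with the formal positive charge on N2 and the formal negative charge on O7. In `CCO[C:3](C)=[CH2:6]`, C3 carries an ethoxy group and a methyl group, and C6 is the bare methylene end of the double bond between C3 and C6. The step as drawn is `CC(=O)/[CH:5]=[N+:2](/C)[O-:7].CCO[C:3](C)=[CH2:6]>>CCO[C@@:3]1(C)[O:7][N:2](C)[C@@H:5](C(C)=O)[CH2:6]1`.

The step drawn here, read from left to right, is a 1,3-dipolar cycloaddition of a nitrone to an alkene.

C5-C6 and O7-C3 are the two new bonds. The double bond between C5 and N2 drops to a single bond, and so does the double bond between C6 and C3. In the product, O7, N2, C5, C6 and C3 make up a five-membered ring. C3 now bears two oxygens, O7 and the ethoxy oxygen, along with its methyl group, while C5 keeps the acetyl group.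

The saddle point and the minima on both sides were optimised at B3LYP-D3(BJ)/def2-SVP. At the saddle point the reacting atoms form a ring of five atoms, and the shape is endo, with the acetyl carbonyl group s-trans to the double bond between C5 and N2. Endo and exo go by the alkene's methyl group here, and not by its ether group. A synthetic chemist reading a paper on this step wants to know two things. How high is the barrier, and how much energy separates the two sides? A second question comes straight after: how far do those numbers differ from one level to the next?

The setting, unless another is named: electronic energy, B3LYP-D3(BJ)/def2-SVP, the gas phase, with a barrier measured from the separated molecules. The calculation finds a barrier of 8.8 kcal/mol above the separated molecules, in electronic energy at B3LYP-D3(BJ)/def2-SVP in the gas phase. For the whole step there is a -30.8 kcal/mol reaction energy between the separate, relaxed molecules of the two sides, in electronic energy at B3LYP-D3(BJ)/def2-SVP in the gas phase.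

Every other level here is a single point on those optimised structures. Take B3LYP-D3(BJ)/def2-TZVP to begin with, where the basis set is what differs in the name. What does this single point give for the climb? It comes to a barrier of 14.5 kcal/mol above the separated molecules, in electronic energy at B3LYP-D3(BJ)/def2-TZVP//B3LYP-D3(BJ)/def2-SVP in the gas phase. The two sides stand at a -22.7 kcal/mol reaction energy between the separate, relaxed molecules of the two sides, in electronic energy at B3LYP-D3(BJ)/def2-TZVP//B3LYP-D3(BJ)/def2-SVP in the gas phase. In electronic energy in the gas phase, the change from B3LYP-D3(BJ)/def2-SVP to B3LYP-D3(BJ)/def2-TZVP//B3LYP-D3(BJ)/def2-SVP raises the barrier, counted from the separated molecules, by 5.7 kcal/mol.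

Next is B3LYP/6-31G(d), a name that differs in both of its parts. Here the climb is a barrier of 19.2 kcal/mol above the separated molecules, in electronic energy at B3LYP/6-31G(d)//B3LYP-D3(BJ)/def2-SVP in the gas phase. The whole step carries a -22.7 kcal/mol reaction energy between the separate, relaxed molecules of the two sides, in electronic energy at B3LYP/6-31G(d)//B3LYP-D3(BJ)/def2-SVP in the gas phase. In electronic energy in the gas phase, the change from B3LYP-D3(BJ)/def2-SVP to B3LYP/6-31G(d)//B3LYP-D3(BJ)/def2-SVP raises the barrier, counted from the separated molecules, by 10.4 kcal/mol.

The remaining level, ωB97X-D/def2-SVP, keeps the basis set of the optimisation and carries another functional. The climb now comes out as a barrier of 11.2 kcal/mol above the separated molecules, in electronic energy at ωB97X-D/def2-SVP//B3LYP-D3(BJ)/def2-SVP in the gas phase. Across the step there is a -38.6 kcal/mol reaction energy between the separate, relaxed molecules of the two sides, in electronic energy at ωB97X-D/def2-SVP//B3LYP-D3(BJ)/def2-SVP in the gas phase. In electronic energy in the gas phase, the change from B3LYP-D3(BJ)/def2-SVP to ωB97X-D/def2-SVP//B3LYP-D3(BJ)/def2-SVP raises the barrier, counted from the separated molecules, by 2.4 kcal/mol. Outside that comparison, ωB97M-V/def2-TZVP, which benchmarks usually find more accurate, gives this step a barrier of 14.2 kcal/mol and a reaction energy of -36.6 kcal/mol on the same geometries.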